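`CC[C:3](C)=[N+:2]=[N-:8].CS[CH:5]=[CH2:9]`

Two bonds have to be made here: C3-C5 forms and N8-C9 forms. No bond is broken outright. The partners are `CC[C:3](C)=[N+:2]=[N-:8]` and `CS[CH:5]=[CH2:9]`, and the ring they close is drawn in `CC[C@:3]1(C)[N:2]=[N:8][CH2:9][C@@H:5]1SC`. In the drawn structures C3-N2 drops to a single bond and C5-C9 drops to a single bond. At the transition state the reacting atoms C3, N2, N8, C9 and C5 form a ring of five atoms.

How high is the barrier of this step? And what has to be named with a barrier for the word to mean one number? A convention comes before any value: barriers are counted from the separated molecules; unless something else is named they are given in electronic energy, in the gas phase, at ωB97M-V/def2-TZVP//B3LYP-D3(BJ)/def2-SVP. Under that convention the saddle point stands behind a 15.4 kcal/mol barrier in electronic energy above the separated molecules at ωB97M-V/def2-TZVP//B3LYP-D3(BJ)/def2-SVP in the gas phase.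

What does the kind of energy do to this number? With the vibrations at rest counted in, the calculation finds a 16.7 kcal/mol barrier in electronic energy with zero-point energy above the separated molecules at ωB97M-V/def2-TZVP//B3LYP-D3(BJ)/def2-SVP in the gas phase. The next kind is the enthalpy, and the computed value is a 15.9 kcal/mol barrier in enthalpy above the separated molecules at ωB97M-V/def2-TZVP//B3LYP-D3(BJ)/def2-SVP in the gas phase. What about the step to free energy? At the level of the geometry itself, going from electronic energy to free energy (harmonic, 1 atm) at B3LYP-D3(BJ)/def2-SVP in the gas phase raises the barrier, counted from the separated molecules, by 14.4 kcal/mol. The same saddle point then carries a 29.7 kcal/mol barrier in free energy (harmonic, 1 atm) above the separated molecules at ωB97M-V/def2-TZVP//B3LYP-D3(BJ)/def2-SVP in the gas phase. How are the softest vibrations handled? With the other treatment of them the result is a 30.3 kcal/mol barrier in free energy (low modes after Grimme, 1 atm) above the separated molecules at ωB97M-V/def2-TZVP//B3LYP-D3(BJ)/def2-SVP in the gas phase.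

A free energy also needs a standard state. For dissolved species the usual standard state is a fixed concentration of one mole per litre for each species, in place of a fixed gas pressure. Counted that way, the harmonic treatment yields a 27.8 kcal/mol barrier in free energy (harmonic, 1 M) above the separated molecules at ωB97M-V/def2-TZVP//B3LYP-D3(BJ)/def2-SVP in the gas phase, and the treatment of low modes yields a 28.4 kcal/mol barrier in free energy (low modes after Grimme, 1 M) above the separated molecules at ωB97M-V/def2-TZVP//B3LYP-D3(BJ)/def2-SVP in the gas phase.

What do other levels of theory say for identical geometries? Side by side, on the geometries optimised at B3LYP-D3(BJ)/def2-SVP, the saddle point's and those of the minima on both sides, the barrier in electronic energy above the separated molecules in the gas phase comes to 11.5 kcal/mol at B3LYP-D3(BJ)/def2-SVP, 10.3 kcal/mol at B3LYP-D3(BJ)/6-31G(d), 13.3 kcal/mol at M06-2X/6-31G(d) and 15.4 kcal/mol at ωB97M-V/def2-TZVP. One shift can be named directly: set against B3LYP-D3(BJ)/def2-SVP, B3LYP-D3(BJ)/6-31G(d)//B3LYP-D3(BJ)/def2-SVP lowers the barrier, counted from the separated molecules, by 1.2 kcal/mol, both in electronic energy in the gas phase. For the other functional, set against B3LYP-D3(BJ)/def2-SVP, M06-2X/6-31G(d)//B3LYP-D3(BJ)/def2-SVP raises the barrier, counted from the separated molecules, by 1.8 kcal/mol, both in electronic energy in the gas phase.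

What remains is the medium. For acetonitrile, going from the gas phase to the SMD (solvation model based on density) continuum model of acetonitrile at B3LYP-D3(BJ)/def2-SVP, in electronic energy, moves the barrier, counted from the separated molecules, by 0.6 kcal/mol, which counts as about the same. For toluene, going from the gas phase to the SMD (solvation model based on density) continuum model of toluene at B3LYP-D3(BJ)/def2-SVP, in electronic energy, moves the barrier, counted from the separated molecules, by 0.6 kcal/mol, which counts as about the same.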